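The bonds to be made in `C[N-:4][N+:7]#[C:8]C(F)(F)F.Fc1c(F)c(F)c([C:2]#[CH:6])c(F)c1F>>C[n:4]1[n:7][c:8](C(F)(F)F)[c:2](-c2c(F)c(F)c(F)c(F)c2F)[cH:6]1` are C8-C2 and N4-C6, and the triple bonds C8-N7 and C2-C6 are the ones to be given up. The step drawn here, read from left to right, is a 1,3-dipolar cycloaddition of a nitrile imine to an alkyne. On the left stand two molecules. One, `C[N-:4][N+:7]#[C:8]C(F)(F)F`, is a chain in which N4 bears a methyl group and a formal negative charge, its neighbour N7 bears a formal positive charge, and C8, at the other end of the triple bond from N7, carries a trifluoromethyl group. The other, `Fc1c(F)c(F)c([C:2]#[CH:6])c(F)c1F`, is a terminal alkyne: C2 carries a pentafluorophenyl group, a six-membered carbon ring with fluorine on five of its atoms and C2 attached at the sixth, and C6 carries one hydrogen. On the right stands one molecule, `C[n:4]1[n:7][c:8](C(F)(F)F)[c:2](-c2c(F)c(F)c(F)c(F)c2F)[cH:6]1`, a pyrazole. The new bond C8-C2 joins the carbon with the trifluoromethyl group to the carbon with the pentafluorophenyl group, and the new bond N4-C6 joins the methylated nitrogen to the carbon with the hydrogen. N4 and C8 are already linked through N7, so the two new bonds close a five-membered ring of two adjacent nitrogens and three carbons. In the alternating drawing of that ring, C8-N7 and C2-C6 are double bonds, and the formal charges of N4 and N7 are gone. The comparison is of electronic energies in the gas phase; reaction energies are differences between the separate, relaxed molecules of the two sides; the geometries come from B3LYP-D3(BJ)/def2-SVP and stay the same at both levels. At M06-2X/def2-TZVP this step's reaction energy is -114.8 kcal/mol; at ωB97M-V/def2-TZVP it is -118.5 kcal/mol, a shift of -3.7 kcal/mol. Among the 384 steps counted for this class, the median shift is -4.0 kcal/mol, with eight of ten between -5.1 kcal/mol and -3.1 kcal/mol; this step is among those counted and lies inside that span. With a further step of this class in hand, the reaction energy at ωB97M-V/def2-TZVP is estimated as the one at M06-2X/def2-TZVP less 4.0 kcal/mol, give or take 1.1 kcal/mol, as far as that span reaches from the median; that margin is on the change of level alone. For this step the rule yields -114.8 kcal/mol less 4.0 kcal/mol, that is -118.8 kcal/mol, against -118.5 kcal/mol at ωB97M-V/def2-TZVP, a gap of 0.3 kcal/mol, inside the margin.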